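`FC(F)(F)[C:3]#[N+:2][O-:5].COB(OC)[C:4]#[CH:7]>>COB(OC)[c:4]1[c:3](C(F)(F)F)[n:2][o:5][cH:7]1`

`FC(F)(F)[C:3]#[N+:2][O-:5].C1CC1[C:4]#[CH:7]>>FC(F)(F)[c:3]1[n:2][o:5][cH:7][c:4]1C1CC1`

Each of the two reactions drawn here, read from left to right, is a 1,3-dipolar cycloaddition of a nitrile oxide to an alkyne.

The dimethoxyboryl member and the cyclopropyl member share one partner, a nitrile oxide with a trifluoromethyl group on C3, a formal positive charge on N2 and a formal negative charge on O5. The second partner in each is a terminal alkyne, with C4 and C7 joined by a triple bond and a hydrogen on C7. In both reactions two bonds form, C3-C4 and O5-C7, and none breaks as drawn. C3-N2 and C4-C7, each drawn triple in its partner, become bonds of the new ring. One group is changed, and it stands on C4. In the dimethoxyboryl member, C4 is bonded to a boron atom that carries two methoxy groups; in the cyclopropyl member, C4 is bonded to one carbon of a three-membered ring. C4 is an end of the new bond C3-C4, so the changed group sits directly on an atom that acquires a bond. Each product is an isoxazole, a ring of five atoms running C3, N2, O5, C7, C4, with the trifluoromethyl group on C3 and the hydrogen on C7. The changed group stays on C4, adjacent to C3.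

Both levels use one set of geometries, optimised at B3LYP-D3(BJ)/def2-SVP; all barriers here are electronic energies in the gas phase; both members' barriers are counted from the separated molecules; no lower barrier is named where the two lie within 1.0 kcal/mol. For the dimethoxyboryl member the barrier at B3LYP-D3(BJ)/def2-SVP is 5.3 kcal/mol, for the cyclopropyl member it is 9.0 kcal/mol, a gap of 3.7 kcal/mol with the dimethoxyboryl member as the lower. The dimethoxyboryl member's barrier stands at 10.3 kcal/mol and the cyclopropyl member's at 13.7 kcal/mol at ωB97M-V/def2-TZVP; between the two lies a gap of 3.4 kcal/mol, the dimethoxyboryl member being the lower. Going from B3LYP-D3(BJ)/def2-SVP to ωB97M-V/def2-TZVP, the barrier of the dimethoxyboryl member moves by +5.0 kcal/mol, that of the cyclopropyl member by +4.7 kcal/mol; the gap, the cyclopropyl member's barrier less the dimethoxyboryl member's, goes from +3.7 kcal/mol to +3.4 kcal/mol: a move of 0.3 kcal/mol. For the 342 pairs counted in this class, which 234 reactions make up, a single barrier moves by a median of 4.2 kcal/mol, the gap of a pair by a median of 0.3 kcal/mol, signs left aside; eight of ten gaps stay within 0.9 kcal/mol; where the gap is called at B3LYP-D3(BJ)/def2-SVP, in 180 pairs, the order holds at ωB97M-V/def2-TZVP in 155, turns in none and is too close to call in 25; this pair is among those counted. With a further pair of the class in view, the gap at ωB97M-V/def2-TZVP is estimated as the gap at B3LYP-D3(BJ)/def2-SVP, plus or minus 0.9 kcal/mol in eight cases of ten; the barriers themselves move at least twice as far: 4.2 kcal/mol in the median against 0.3 kcal/mol; these numbers are on the change of level alone, not on how true either level is. Worked on this pair: a move of 0.3 kcal/mol, within the allowance of 0.9 kcal/mol; the order of the two holds, with the dimethoxyboryl member the lower at B3LYP-D3(BJ)/def2-SVP as at ωB97M-V/def2-TZVP.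

How often such an estimate holds was counted on some computed cases of the class; for further cases it may hold less often.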